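`CC(=O)N(C)[C:3]1=[CH:8][CH:2]=[CH:9][CH2:6][S:1]1`

S1-C6 is the one bond that has to break in `CC(=O)N(C)[C:3]1=[CH:8][CH:2]=[CH:9][CH2:6][S:1]1>>CC(=O)N(C)[C:3](/[CH:8]=[CH:2]\[CH:9]=[CH2:6])=[S:1]`, and no new bond has to form. As drawn, from left to right, this step is a six-electron ring opening of a 2H-thiopyran, in which the bond from sulfur to the saturated ring carbon breaks, to an open-chain thiocarbonyl compound with a cis middle double bond.

Reading the drawing atom by atom, the ring has six members: S1, C3, C8, C2, C9 and C6. Sulfur stands between C3 and C6. C6 is the saturated ring carbon and carries two hydrogens, while C8, C2 and C9 carry one each. C3 holds the amide nitrogen, which also bears a methyl and an acetyl group, and that nitrogen stays on C3 in the open-chain compound. The ring has two carbon-carbon double bonds as drawn, C8-C3 and C9-C2, joined through the single bond C2-C8.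

On the right-hand side of the drawing, the carbon chain runs C3, C8, C2, C9, C6 and stops at a methylene end. S1-C3 rises to a double bond, C2-C8 rises to a double bond and C6-C9 rises to a double bond. C8-C3 drops to a single bond, and C9-C2 drops to a single bond. Sulfur ends up bonded to C3 alone. What a chemist wants from the calculation is what breaking that one ring bond costs, and where along the path the top of the climb comes.

To put numbers on this, unless the sentence names something else, read every energy as electronic energy at B3LYP-D3(BJ)/def2-SVP in the gas phase and every barrier as measured from the minimum at the reactant end of the path. For the bonds, the bond orders are of Wiberg's kind, in the IAO basis and the charges are IAO charges.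

S1-C6 is the bond to watch on the way up. How long is it, and how much bond order does it keep, at a point on the climb? Once 28% of the stretch of the path in which the bonds change lies behind, the electronic energy at B3LYP-D3(BJ)/def2-SVP in the gas phase has come to 15.9 kcal/mol above the minimum at the reactant end of the path; S1-C6 measures 2.18 Å (bond order 0.78).

Where does the transition state lie? The transition state is reached at 63% of the stretch of the path in which the bonds change. How high does it stand? The climb to it comes out as a barrier that comes to 22.8 kcal/mol above the minimum at the reactant end of the path, in electronic energy at B3LYP-D3(BJ)/def2-SVP in the gas phase. Beside that stands a barrier that comes to 30.2 kcal/mol above the minimum at the reactant end of the path, in electronic energy at ωB97M-V/def2-TZVP//B3LYP-D3(BJ)/def2-SVP in the gas phase.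

How far has the bond change come there? Judged by how far the bond change has come at the transition state, 68% (under 40% early, over 60% late), the transition state is late; the per cent of the stretch says where it lies on the way, which is another measure. And where along the stretch has S1-C6 made half of its change? S1-C6 has made half of its change by 50% of the stretch of the path in which the bonds change. Along the path the bonds change in one stage.

S1-C6 is worth one more look on the other side of the transition state. Once 74% of the stretch of the path in which the bonds change lies behind, the electronic energy at B3LYP-D3(BJ)/def2-SVP in the gas phase has come to 22.2 kcal/mol above the minimum at the reactant end of the path; S1-C6 measures 2.62 Å (bond order 0.23).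

At 74% of that stretch the path is not yet at its end: the energy there lies 8.5 kcal/mol above the minimum at the product end of the path. The calculation gives a 13.7 kcal/mol reaction energy between the minima at the two ends of the path, in electronic energy at B3LYP-D3(BJ)/def2-SVP in the gas phase.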